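I start with what is drawn. One partner is `C=[C:1]=[O:5]`. Its carbon C1 is doubly bonded to O5 on one side and to a methylene end on the other. The second partner is `C[C:4](C)=[CH:2]N`. C4 carries two methyl groups. C2 carries one hydrogen and the amino group. The product is `C=C1OC(N)C1(C)C`, a ring of four atoms with the methylene end still hanging outside it.

Now the bonds. C4-C1 forms. C2-O5 forms. C4-C2 drops to a single bond. C1-O5 drops to a single bond. The whole change is `C=[C:1]=[O:5].C[C:4](C)=[CH:2]N>>C=[C:1]1[O:5][CH:2](N)[C:4]1(C)C`.

What would one expect from the drawings alone? The forecaster reasoned that the nitrogen lone pair pushes density onto C4, helped by the two methyl groups. It reasoned that C1 is electron-poor, since its neighbours on both sides draw density away. Attack of C4 on C1 was therefore expected to open the reaction. The forecaster pictured O5 turning enolate-like and C2 turning iminium-like, so that the carbon-oxygen bond would close afterwards. It expected a zwitterion-like stretch past the saddle, which it judged to make two stages under one barrier. The forecaster thought a good nucleophile meeting an excellent electrophile should cost only a small climb. It expected the saddle to come with the carbon-carbon bond partly made and the carbon-oxygen distance still long, and it judged such a saddle to be central.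

Time to walk the path. I fix my conventions before any number: what follows is electronic energy at B3LYP-D3(BJ)/def2-SVP in the gas phase wherever nothing else is named, with each barrier counted from the complex of the two partners. One more convention: the bond orders are of Wiberg's kind, in the IAO basis and the charges are IAO charges.

I stop on the climb and look at both new contacts side by side: at 26% of the stretch of the path in which the bonds change the electronic energy at B3LYP-D3(BJ)/def2-SVP in the gas phase is 12.7 kcal/mol above the complex of the two partners, with C4-C1 at 2.08 Å (bond order 0.31), C2-O5 at 2.73 Å (0.05).

Where is the top? In the calculation the transition state comes at 57% of the stretch of the path in which the bonds change. Its height comes out as a 25.3 kcal/mol barrier in electronic energy above the complex of the two partners at B3LYP-D3(BJ)/def2-SVP in the gas phase. A second functional on the same geometry gives a 23.2 kcal/mol barrier in electronic energy above the complex of the two partners at ωB97M-V/def2-TZVP//B3LYP-D3(BJ)/def2-SVP in the gas phase. On the height, the blind forecast of 10.0 kcal/mol for the barrier in electronic energy above the complex of the two partners at B3LYP-D3(BJ)/def2-SVP in the gas phase was 15.3 kcal/mol too low.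

And the place of that saddle among the bond changes? The blind forecast that the transition state would be central holds: judged by how far the bond changes have come, the transition state is central.

I go over the top. What to watch now is the oxygen end of the ring: at 76% of the stretch of the path in which the bonds change the electronic energy at B3LYP-D3(BJ)/def2-SVP in the gas phase is 16.3 kcal/mol above the complex of the two partners, with C4-C1 at 1.53 Å (bond order 0.93), C2-O5 at 2.06 Å (0.43).

That leaves two questions, sequence and shape. As for the sequence, the blind forecast that C4-C1 would change before C2-O5 along the path holds: along the path C4-C1 changes before C2-O5. Regarding the shape of the path, the forecast that the path would run in two stages does not hold: the path runs in one stage.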